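Start with the groups at the reacting atoms, and read them off the reaction as drawn: `N#Cc1cccc([CH2:3][OH:7])c1.C/[CH:5]=[N:1]/C>>N#Cc1cccc([CH:3]=[O:7])c1.C[CH2:5][NH:1]C`. As drawn, from left to right, this step is an uncatalysed transfer of two hydrogens from an alcohol to an imine. Take the alcohol on the left. You have a benzene ring of six carbons with two substituents, a cyano group and a hydroxymethyl group, and one ring carbon stands between the two ring carbons that bear them. The reacting carbon is C3, the carbon of the hydroxymethyl group. What does C3 bear? The ring, the oxygen O7 and two hydrogens, of which H3 is the one that moves; the other stays on C3 from left to right. O7 carries H7. Now the imine. C5 and N1 are joined by a double bond. What sits on them? C5 bears a methyl group and one hydrogen; N1 bears a methyl group and no hydrogen. Which bonds change? Six in all: four bonds to hydrogen, and two links that stay but change order. On the carbon side, H3-C3 breaks and H3-C5 forms. On the side of the oxygen and the nitrogen, O7-H7 breaks and H7-N1 forms. Between the remaining pairs, C3-O7 rises to a double bond and C5-N1 drops to a single bond. No bond of the ring, of the cyano group or of either methyl group is on that list. What is new on the right? An aldehyde on the same ring, with O7 bearing no hydrogen, and a secondary amine, with an ethyl group and a methyl group on N1, which now bears the former H7. Barriers from the separated molecules, in electronic energy, in the gas phase, on geometries optimised at B3LYP-D3(BJ)/def2-SVP. -0.2 kcal/mol: by so much this step's barrier moves from M06-2X/def2-TZVP, 26.2 kcal/mol, to ωB97M-V/def2-TZVP, 26.0 kcal/mol. The class's own record, 50 steps computed alike: a median move of -0.2 kcal/mol, eight of ten from -0.7 kcal/mol to +0.2 kcal/mol: this step lies inside that span. Between M06-2X/def2-TZVP and ωB97M-V/def2-TZVP the class's median move is small, -0.2 kcal/mol: on a next step of this class computed alike it is the allowance that counts: 0.5 kcal/mol around the barrier at M06-2X/def2-TZVP with the median added, as in eight of ten or more of these steps. For this step too the sum came within the allowance: 26.0 kcal/mol, 0.0 kcal/mol from its barrier at ωB97M-V/def2-TZVP; taken as it is, the barrier at M06-2X/def2-TZVP misses that at ωB97M-V/def2-TZVP by 0.2 kcal/mol; this step is one of the 50 steps counted.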